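`C[C@@:7](c1ccccc1F)([CH2:8][CH:3]=[CH2:9])[CH:4]=[CH2:2]`

Six atoms make up the ring in which the bonds change, C7, C8, C3, C9, C2 and C4, and the step as drawn is `C[C@@:7](c1ccccc1F)([CH2:8][CH:3]=[CH2:9])[CH:4]=[CH2:2]>>C/[C:7](c1ccccc1F)=[CH:4]\[CH2:2][CH2:9][CH:3]=[CH2:8]`. Read the two sides against each other, atom by atom, and take nothing on trust. C9-C2 forms and C8-C7 breaks. C3-C8 rises to a double bond and C7-C4 rises to a double bond. C9-C3 drops to a single bond and C4-C2 drops to a single bond. As drawn, from left to right, this step is a Cope rearrangement. At the saddle point these six atoms lie in a boat.

That much the drawings tell, but they carry no energy. So what has to be known? First, how high does the saddle point stand? Then, what kind of energy is meant by that height, and from what zero is it counted? One saddle point can be quoted as several numbers, and each of them means something only with its terms attached.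

The terms come before any figure: here the level is ωB97M-V/def2-TZVP//B3LYP-D3(BJ)/def2-SVP in the gas phase, energies are told in electronic energy and a barrier is measured from the reactant at its lowest located minimum, save where something else is named. On those terms the calculation assigns the step a barrier of 44.4 kcal/mol at ωB97M-V/def2-TZVP//B3LYP-D3(BJ)/def2-SVP in the gas phase, in electronic energy, above the reactant at its lowest located minimum.

A bare electronic energy leaves out the vibrations, so what becomes of the figure once they are counted? With the zero-point term included, the step stands at a barrier of 43.1 kcal/mol at ωB97M-V/def2-TZVP//B3LYP-D3(BJ)/def2-SVP in the gas phase, in electronic energy with zero-point energy, above the reactant at its lowest located minimum. Enthalpy is the next kind to ask about, and it brings a barrier of 42.7 kcal/mol at ωB97M-V/def2-TZVP//B3LYP-D3(BJ)/def2-SVP in the gas phase, in enthalpy, above the reactant at its lowest located minimum.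

The next quantity is the reversible work, at constant temperature and pressure, of carrying the reactant to the transition state. The calculation's first value for it is a barrier of 44.1 kcal/mol at ωB97M-V/def2-TZVP//B3LYP-D3(BJ)/def2-SVP in the gas phase, in free energy (harmonic, 1 atm), above the reactant at its lowest located minimum. Does the choice of standard state move that value? Under the other standard state, the entry is a barrier of 44.1 kcal/mol at ωB97M-V/def2-TZVP//B3LYP-D3(BJ)/def2-SVP in the gas phase, in free energy (harmonic, 1 M), above the reactant at its lowest located minimum. And what of the low modes, whose treatment is a choice as well? A second treatment of them brings a barrier of 43.6 kcal/mol at ωB97M-V/def2-TZVP//B3LYP-D3(BJ)/def2-SVP in the gas phase, in free energy (low modes after Grimme, 1 atm), above the reactant at its lowest located minimum. Its counterpart for the other standard state is a barrier of 43.6 kcal/mol at ωB97M-V/def2-TZVP//B3LYP-D3(BJ)/def2-SVP in the gas phase, in free energy (low modes after Grimme, 1 M), above the reactant at its lowest located minimum.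

One question remains open: from where is the count made? So far each value has started at the zero named in the terms above. The end of the path offers a starting point of its own, and the step carries a barrier of 43.4 kcal/mol at ωB97M-V/def2-TZVP//B3LYP-D3(BJ)/def2-SVP in the gas phase, in electronic energy, above the minimum at the reactant end of the path.

Where, then, does the step lead? The step has a reaction energy of -3.4 kcal/mol at ωB97M-V/def2-TZVP//B3LYP-D3(BJ)/def2-SVP in the gas phase, in electronic energy, between the minima at the two ends of the path. The step shows a reaction energy of -5.6 kcal/mol at B3LYP-D3(BJ)/def2-SVP in the gas phase, in electronic energy, between the minima at the two ends of the path.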